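The forecaster could see the structures and the bonds that change. The numbers of the calculation stayed hidden from it. The reaction as drawn is `COC(=O)C[C:6](CC(=O)OC)=[O+:1][O-:3].[OH2:4]>>COC(=O)C[C:6](CC(=O)OC)([O:1][OH:3])[OH:4]`.

The step drawn here, read from left to right, is a gas-phase addition of the O-H bond of a single water or alcohol molecule across a carbonyl oxide.

Partner A is `COC(=O)C[C:6](CC(=O)OC)=[O+:1][O-:3]`, which bears O1, O3 and C6, and partner B is `[OH2:4]`, which bears O4 and H4. C6 carries two methylene arms, each ending in a methyl ester group, and a double bond to O1, which bears the positive charge. The terminal O3 bears the negative charge. Three bonds are drawn as changing: C6-O4 forms, O3-H4 forms and O4-H4 breaks.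

What barrier should this step have? The forecaster reasoned that the two arms on C6 would make that carbon less electrophilic than in the smallest carbonyl oxides and would shield it. It thought of water as a weak nucleophile and a weak acid. It expected the saddle point to stand above the separated molecules.

How long should the changing bonds be at the saddle point? The forecaster expected the new bond from O4 to C6 to be still long, since the attack should only be beginning. The forecaster expected the proton H4 to be roughly midway in its transfer.

What should the transition state look like? The forecaster reasoned that bond formation at carbon would trail the proton's motion. It reasoned that the transition state should therefore be central.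

How high is the barrier? Energies are given in electronic energy at ωB97M-V/def2-TZVP//B3LYP-D3(BJ)/def2-SVP in the gas phase, unless something else is named, and a barrier is counted from the separated molecules. The calculation gives a barrier of 10.3 kcal/mol in electronic energy above the complex of the two partners at ωB97M-V/def2-TZVP//B3LYP-D3(BJ)/def2-SVP in the gas phase. Alongside it stands a barrier of 3.4 kcal/mol in electronic energy above the separated molecules at ωB97X-D/def2-TZVP//B3LYP-D3(BJ)/def2-SVP in the gas phase. Last comes a barrier of -0.4 kcal/mol in electronic energy above the separated molecules at ωB97M-V/def2-TZVP//B3LYP-D3(BJ)/def2-SVP in the gas phase. The blind forecast of 9.0 kcal/mol for the barrier in electronic energy above the separated molecules at ωB97M-V/def2-TZVP//B3LYP-D3(BJ)/def2-SVP in the gas phase was 9.4 kcal/mol too high. The minus sign means that the saddle point lies below the separated molecules, which first bind to a complex 10.7 kcal/mol below them.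

What does the whole step release? Across both sides stands a reaction energy in electronic energy between the separate, relaxed molecules of the two sides at ωB97M-V/def2-TZVP//B3LYP-D3(BJ)/def2-SVP in the gas phase that comes to -47.6 kcal/mol.

What does the saddle point cost each partner? The electronic distortion energy of partner A at B3LYP-D3(BJ)/def2-SVP in the gas phase, 21.5 kcal/mol, is larger than that of partner B, 9.0 kcal/mol. Against this stands an electronic interaction energy of -36.9 kcal/mol between the two distorted partners at the transition state at B3LYP-D3(BJ)/def2-SVP in the gas phase. Which pair of frontier orbitals lies closest? The gap from the HOMO of partner B to the LUMO of partner A at B3LYP-D3(BJ)/def2-SVP, 6.0 eV, is smaller than the gap from the HOMO of partner A to the LUMO of partner B at B3LYP-D3(BJ)/def2-SVP, 7.6 eV.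

How long are the bonds in the saddle point? The optimised structure has C6-O4 at 2.02 Å at the transition state. The forecast of 1.95 Å for C6-O4 was 0.07 Å too short, which counts as a hit. The proton's new partner comes next, with O3-H4 at 1.40 Å. The forecast of 1.35 Å for O3-H4 was 0.05 Å too short, which counts as a hit. The breaking bond has O4-H4 at 0.98 Å at the reactant end of the path, and in the saddle point O4-H4 at 1.11 Å at the transition state.

How far have the bonds come? Charges are IAO charges and bond orders are Wiberg bond orders in the IAO basis, at B3LYP-D3(BJ)/def2-SVP. The saddle point carries a bond order of 0.34 for C6-O4 at the transition state, a bond order of 0.32 for O3-H4 and a bond order of 0.57 for O4-H4. The water oxygen goes from a charge of -0.72 e on O4 at the reactant end of the path to a charge of -0.63 e on O4 at the transition state. The attacked carbon goes from a charge of 0.35 e on C6 at the reactant end of the path to a charge of 0.41 e on C6 at the transition state. The path has a single stage, and along the path O3-H4 and O4-H4 change together. On average the three forming and breaking bonds stand at 31% of their change in bond order at the transition state, with a synchronicity of 0.96 at the transition state. The blind forecast that the transition state would be central does not hold: this is an early transition state.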